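Let us begin with what is drawn on the board. On the left we have `Fc1cccc([C:9]#[N+:8][O-:3])c1`. Its carbon C9 carries a phenyl ring with a fluorine in the meta position, C9 is bonded to N8, and N8 is bonded to the terminal oxygen O3. O3 bears the formal negative charge and N8 the formal positive one. Its partner is `C[C:1](F)=[CH2:6]`. The two alkene carbons there are not alike: C1 carries a methyl group and a fluorine, while C6 is a bare methylene end with two hydrogens. The reacting ends are C9 and O3 on one side, C1 and C6 on the other.

We can join these ends in two ways, and either way a ring of five atoms closes. On the substituted carbon at oxygen path, C9-C6 forms and O3-C1 forms. The oxygen then stands on the carbon that carries the methyl group and the fluorine. Written out, that is `Fc1cccc([C:9]#[N+:8][O-:3])c1.C[C:1](F)=[CH2:6]>>C[C@:1]1(F)[O:3][N:8]=[C:9](c2cccc(F)c2)[CH2:6]1`. On the substituted carbon at carbon path, C9-C1 forms and O3-C6 forms. The aryl-bearing carbon is then bonded to the carbon with the methyl group and the fluorine. Its full scheme is `Fc1cccc([C:9]#[N+:8][O-:3])c1.C[C:1](F)=[CH2:6]>>C[C@@:1]1(F)[C:9](c2cccc(F)c2)=[N:8][O:3][CH2:6]1`. On both paths C1-C6 drops to a single bond and N8-C9 drops from a triple to a double bond.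

What should we make of this fork from the structures alone? The forecaster reasoned that the aryl-bearing C9 would be the larger end of the dipole. It reasoned that this end should approach the bare C6 and leave the small O3 to reach C1. Bonding C9 to C1 would bring the ring into close contact with the methyl group and the fluorine, and that contact should cost energy. The forecaster argued that the methyl group and the fluorine would push electron density onto C6 and make the highest occupied orbital of the alkene largest there. The forecaster reasoned that the carbon end of the dipole would pair with that terminus. The forecaster judged that the two considerations would reinforce each other. The forecaster expected that the substituted carbon at oxygen path would have the lower barrier and that the other path would lie clearly above it.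

The level is ωB97M-V/def2-TZVP//B3LYP-D3(BJ)/def2-SVP in the gas phase and the energies are given in electronic energy, unless something else is named; a barrier is counted from the separated molecules. On the two barriers, the blind forecast that the substituted carbon at oxygen path would have the lower barrier holds: the barrier in electronic energy above the separated molecules at ωB97M-V/def2-TZVP//B3LYP-D3(BJ)/def2-SVP in the gas phase on the substituted carbon at oxygen path, 14.3 kcal/mol, is lower than that on the substituted carbon at carbon path, 18.9 kcal/mol. The blind forecast of 3.5 kcal/mol for the gap by which the substituted carbon at oxygen path would lie below the other, both barriers taken in electronic energy above the separated molecules at ωB97M-V/def2-TZVP//B3LYP-D3(BJ)/def2-SVP in the gas phase, came out 1.1 kcal/mol too small, which counts as a hit.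

Now we follow each path to its saddle point. At the transition state of each path the reacting atoms form a ring of five atoms. We want the two forming bonds in lengths and in how far each has come. Bond orders are Wiberg bond orders in the IAO basis, at B3LYP-D3(BJ)/def2-SVP. We take one structure at a time. One saddle point has C9-C6 at 2.23 Å and O3-C1 at 2.41 Å at the transition state of the substituted carbon at oxygen path. C9-C6 has covered 29% of the way to its product bond order, and O3-C1 has covered 18% of the way to its product bond order. The other saddle point has C9-C1 at 2.20 Å and O3-C6 at 2.24 Å at the transition state of the substituted carbon at carbon path. C9-C1 has covered 32% of the way to its product bond order, and O3-C6 has covered 28% of the way to its product bond order. As for where these saddle points stand on the way to the rings, the transition state is early in both paths.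

Back to the fork itself, now with both structures on the board. The substituted carbon at oxygen path is favoured over the substituted carbon at carbon path, of the paths computed. As one number, the barrier in electronic energy above the separated molecules at ωB97M-V/def2-TZVP//B3LYP-D3(BJ)/def2-SVP in the gas phase of the substituted carbon at oxygen path lies 4.6 kcal/mol below that of the substituted carbon at carbon path.

That leaves the two rings. In `C[C@@:1]1(F)[CH2:6][C:9](c2cccc(F)c2)=[N:8][O:3]1` C1 is bonded to the methyl group, the fluorine, C6 and O3. In `C[C@:1]1(F)[CH2:6][O:3][N:8]=[C:9]1c1cccc(F)c1` C1 is bonded to the methyl group, the fluorine, C6 and C9, and O3 is bonded to C6. How do these two rings compare with the separated molecules? The reaction energy in electronic energy between the separate, relaxed molecules of the two sides at ωB97M-V/def2-TZVP//B3LYP-D3(BJ)/def2-SVP in the gas phase on the substituted carbon at carbon path, -46.7 kcal/mol, is higher than that on the substituted carbon at oxygen path, -58.3 kcal/mol.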